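Which bonds have to be made and broken in this step, `[H]/[N:5]=[CH:1]\N.C[CH2:3][C:4](C)(O)[OH:2]>>C[C:4](O)=[O:2].C[CH2:3][CH:1](N)[NH2:5]`? C1-C3 and N5-H2 have to be made, and C3-C4 and H2-O2 have to be broken. What is called its class here: steps of two public data sets, computed anew, whose bonds form, break and change in order between the same elements and in the same pattern as this one's.

Now take the two molecules in turn. What is the partner on the left? `[H]/[N:5]=[CH:1]\N` is formamidine: its one carbon, C1, carries a hydrogen, an amino group and a double bond to N5, and N5 carries a hydrogen of its own. And the other partner? `C[CH2:3][C:4](C)(O)[OH:2]` is the geminal diol of butanone. Its carbon C4 carries a methyl group, two hydroxyl groups and the methylene carbon C3, and C3 carries a methyl group in turn. Follow one of the two hydroxyl groups: its oxygen is O2 and its hydrogen is H2. The other hydroxyl group stays on C4 and has no bond that changes.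

What happens to the carbon chain? C3-C4 breaks, and C1-C3 forms, joining the methylene carbon to the carbon of formamidine. And the hydrogen? H2-O2 breaks and N5-H2 forms, which takes H2 from oxygen to nitrogen. What is left? C4-O2 rises to a double bond, and C1-N5 drops to a single bond. At the saddle point the reacting atoms form a ring of six atoms: C1, C3, C4, O2, H2 and N5.

What comes out? Acetic acid, `C[C:4](=[O:2])O`, with C4 as its carboxyl carbon, and a geminal diamine, `C[CH2:3][CH:1](N)[NH2:5]`, in which C1 now bears an ethyl group and two amino groups, one of them N5 with the former H2 on it.

Barriers from the separated molecules, in electronic energy, in the gas phase, on geometries optimised at B3LYP-D3(BJ)/def2-SVP. The barrier of this step: 53.3 kcal/mol at B3LYP/def2-SVP; 46.3 kcal/mol at B3LYP-D3(BJ)/def2-SVP; the move, -7.0 kcal/mol. For that change the class's median is -6.7 kcal/mol over 130 steps computed alike; eight of ten lie between -8.1 kcal/mol and -5.5 kcal/mol; this step lies inside that span. Add the class's median to a barrier at B3LYP/def2-SVP: in eight of ten or more of these steps the sum lay within 1.4 kcal/mol of the barrier at B3LYP-D3(BJ)/def2-SVP; on a next step of the class allow for as much. On this step itself 53.3 kcal/mol with the median added gives 46.6 kcal/mol, 0.3 kcal/mol from the 46.3 kcal/mol at B3LYP-D3(BJ)/def2-SVP: within that allowance; with nothing added the two barriers lie 7.0 kcal/mol apart; this step is itself among the 130 steps counted.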